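`C[C:1]([CH3:7])=[CH:2][CH-:3][N+:10]#[C:5]C#N>>C[C:1](=[CH2:7])/[CH:2]=[CH:3]\[N:10]=[CH:5]\C#N`

`C[C:1]([CH3:7])=[CH:2][CH-:3][N+:10]#[C:5]C(F)(F)F>>C[C:1](=[CH2:7])/[CH:2]=[CH:3]\[N:10]=[CH:5]\C(F)(F)F`

The two reactions drawn here belong to one class: read from left to right, each is a [1,6] shift of hydrogen from a methyl group, cis to the dipole on the far carbon of the vinyl group, to the nitrile carbon of a C-vinyl nitrile ylide, giving a 2-azatriene.

Both the cyano member and the trifluoromethyl member share one skeleton and one hydrogen move. C1 carries a methyl group that takes no part, plus the methyl carbon C7, and it is double-bonded to C2. C2 is joined to C3, which bears the formal negative charge. C3 is joined to N10, which bears the formal positive charge, and N10 is triple-bonded to C5, the end carbon of the chain. In both reactions H7-C7 breaks and H7-C5 forms. Along the chain, C7-C1 rises to a double bond, C1-C2 drops to a single bond and C2-C3 rises to a double bond. The carbon-nitrogen triple bond is drawn as a double bond in the product. The one group that is changed sits directly on C5, an atom that gains a bond: a cyano group in the cyano member, a trifluoromethyl group in the trifluoromethyl member. Each product is an open chain with no formal charges, a terminal methylene at C7, and C5 bearing the former H7 and its group.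

Both members' barriers are counted from the reactant at its lowest located minimum; gaps of 1.0 kcal/mol or less are left uncalled; one set of geometries, from B3LYP-D3(BJ)/def2-SVP, serves both levels; all barriers here are electronic energies in the gas phase.

At B3LYP-D3(BJ)/def2-SVP, the cyano member has a barrier of 13.5 kcal/mol and the trifluoromethyl member one of 14.1 kcal/mol, a gap of 0.6 kcal/mol: too close to call.

At ωB97M-V/def2-TZVP the barrier is 16.2 kcal/mol for the cyano member and 18.0 kcal/mol for the trifluoromethyl member; the gap is 1.8 kcal/mol, and the lower barrier is the cyano member's.

The cyano member's barrier moves by +2.7 kcal/mol from B3LYP-D3(BJ)/def2-SVP to ωB97M-V/def2-TZVP, the trifluoromethyl member's by +3.9 kcal/mol; the gap between the two, counted as the trifluoromethyl member's barrier less the cyano member's, changes from +0.6 kcal/mol to +1.8 kcal/mol, by 1.2 kcal/mol.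

Over 123 counted pairs, made of 113 reactions of this class, the same change of level moves a barrier by 2.9 kcal/mol in the median and a pair's gap by 0.4 kcal/mol, sizes without sign; eight of ten gaps move by 0.7 kcal/mol or less; of the 40 pairs whose gap is called at B3LYP-D3(BJ)/def2-SVP, the order at ωB97M-V/def2-TZVP is the same in 31, the reverse in none and too close to call in 9; the class's count takes in this pair too.

As for a further pair of this class, take the gap at B3LYP-D3(BJ)/def2-SVP as the estimate of the gap at ωB97M-V/def2-TZVP, usually to within 0.7 kcal/mol; the barriers themselves move at least twice as far: 2.9 kcal/mol in the median against 0.4 kcal/mol; what is counted is what the change of level does to a pair's gap, not the error of either level.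

Worked on this pair: a move of 1.2 kcal/mol, beyond the allowance of 0.7 kcal/mol; at B3LYP-D3(BJ)/def2-SVP the two are too close to call; at ωB97M-V/def2-TZVP the cyano member has the lower barrier.

How often such an estimate holds was counted on some computed cases of the class; for further cases it may hold less often.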